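What sits next to the metal in this step? `[Rh+2:4]<-1<-2<-3<-4([O:5]C(=[O:6])C)(<-[cH-]5[cH]4[cH]3[cH]2[cH]15)<-[n:2]1c(C(=O)N[C@H](C)C2CCCCC2)c(O)c(nc1-c1[cH:3]c(ccn1)C)O>>[Rh+2:4]<-1<-2<-3<-45(<-[n:2]6c(-c7[c:3]5c(ccn7)C)nc(c(c6C(N[C@H](C)C5CCCCC5)=O)O)O)(<-[cH-]5[cH]1[cH]4[cH]3[cH]52)<-[O:5]=C(C)[OH:6]` At the start Rh4 bears cyclopentadienyl and acetate. N2 of a pyrimidine ring also sits on Rh4, and a pyridine ring attached to that ring carries C3, which bears H3 and stands beside the carbon with a methyl group. At the start C3 is within reach of Rh4, a contact that is not drawn. A neural network potential named OrbMol v2 yielded both energies and geometries. By the drawing, Rh4-C3 and H3-O6 form, and C3-H3 breaks. What happens here is a carbon-hydrogen cleavage at rhodium in which a bound carboxylate takes the hydrogen. In the final form a five-membered ring runs through Rh4, N2 and C3, and acetic acid sits on Rh4 through O5. The start is the form with one carboxylate arm free, and the cost of reaching it from the chelate is left out. This is one step of the cycle, from a complex taken as already formed.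

The forecaster was given a note on the starting form, the drawing and the kind of step, and no number. It reasoned that the small, unsubstituted cyclopentadienyl ring left the metal open and electrophilic, that the positive charge sharpened its pull on C3, and that O6, free of the metal, could swing toward H3. With C3 already touching the metal, much of the cost looked paid, the electron-poor pyridine ring made H3 acidic, and the ring forming through N2 offered a transfer with little strain. Against that it set the methyl beside C3, which crowded the metal and acetate, and the biaryl unit, which had to flatten against the amide next to N2. It pictured a fairly late saddle point, much like a proton transfer, with the metal-carbon bond almost made and H3 shared with O6. For the final form it weighed a strong metal-aryl bond against acetic acid, a weaker donor held through its carbonyl oxygen, and against the ring strain, and it settled on a slightly downhill step.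

Now the calculation, beginning at the metal. In the starting form Rh4-C3 is 2.48 Å, at the top of the barrier 2.19 Å, in the final form 2.04 Å. On Rh4-C3 in the transition structure the forecaster said 2.15 Å, which is 0.04 Å too short. Follow the hydrogen next. C3-H3 moves from 1.09 Å in the starting form to 1.31 Å at the top of the barrier. The guess for C3-H3 at the saddle point, 1.35 Å, ended up 0.04 Å too long. H3-O6 is 1.35 Å at the top of the barrier and 0.98 Å in the final form. The angle C3-H3-O6 is 168° at the top of the barrier. Further contacts on Rh4 come next. Rh4-O5 goes from 2.04 Å in the starting form to 2.08 Å at the top of the barrier and to 2.14 Å in the final form. At the top of the barrier Rh4-N2 comes to 2.13 Å; it is 2.12 Å in the starting form and 2.13 Å in the final form. Then the angles. The angle O5-Rh4-C3 is 100° at the top of the barrier. The angle N2-Rh4-C3 runs from 77° at the top of the barrier to 79° in the final form.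

Turn to the energies. OrbMol v2 was fitted to ωB97M-V/def2-TZVPD, and a small network trained at that level on like steps corrected the electronic energies. The whole is a singly charged cation, taken without a counterion. Counting starts at the first minimum, in gas-phase electronic energy. The step climbs over a barrier that comes to 7.5 kcal/mol. The barrier rests on one initial conformer. The guess for the barrier, 10.0 kcal/mol, proved 2.5 kcal/mol too high. The end lies 8.1 kcal/mol below the start. For end minus start the guess stood at -3.0 kcal/mol, 5.1 kcal/mol too high. The final form faces a return barrier of 15.6 kcal/mol. Electronic energies hold no zero-point energy, while a hydrogen moves in this step.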